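Which bonds are made and broken in the step `O=[N+]([O-])c1ccc(C[C:6]#[CH:8])cc1.Cl[B:7](Cl)[Cl:4]>>O=[N+]([O-])c1ccc(C/[C:6](=[CH:8]/[Cl:4])[B:7](Cl)Cl)cc1`, and what stands at its reacting atoms on each side?

C6-B7 forms, C8-Cl4 forms, and B7-Cl4 breaks. On the left stand two molecules, the alkyne `C#CCc1ccc([N+](=O)[O-])cc1` and boron trichloride `ClB(Cl)Cl`; on the right stands one molecule, the alkenyl dichloroborane `O=[N+]([O-])c1ccc(C/C(=C/Cl)B(Cl)Cl)cc1`. As drawn, from left to right, this step is a haloboration of an alkyne, boron and the halogen adding to one side over four centres.

The four centres are C6, C8, B7 and Cl4. The alkyne is a benzene ring that carries a nitro group and, para to it, a methylene group, and this methylene group is joined to C6, the internal carbon of the triple bond between C6 and C8. The terminal carbon, C8, bears one hydrogen. In boron trichloride, B7 is bonded to three chlorine atoms and to no carbon, and Cl4 is one of these three. On the product side, the bond between C6 and C8 is drawn double. Boron has taken the internal carbon: B7 is now bonded to C6, the carbon with the methylene group, and it keeps two chlorine atoms. Chlorine has taken the terminal carbon: Cl4 is now bonded to C8, the carbon with the hydrogen. The drawing fixes the arrangement at the new double bond, with Cl4 cis to B7 and trans to the methylene group.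

A single level serves throughout, B3LYP-D3(BJ)/def2-SVP in the gas phase, for geometries and harmonic frequencies too; the two reaction energies told here are taken between the separate, relaxed molecules of the two sides, as the product side's energy less the reactant side's; in this class two molecules become one. For this step the calculation gives a reaction energy of -20.7 kcal/mol in electronic energy and of -17.9 kcal/mol with zero-point energy: its correction is +2.8 kcal/mol. Zero-point energy is what vibrations hold even at absolute zero, and the correction is its change from the reactant side to the product side; one molecule made from two has more vibrations than the two had together. Across all classes, over 30,156 computed steps in which two molecules become one (none larger than 28 non-hydrogen atoms), the middle one of the corrections is +4.5 kcal/mol; four in five stay between +3.4 kcal/mol and +5.6 kcal/mol; without a class to go by, the rule by the count of molecules gives the estimate: the electronic reaction energy plus 4.5 kcal/mol, with a margin of 1.1 kcal/mol. That count is mostly of cycloadditions, though, and a whole class of any kind can lie outside its margin. The 87 steps counted for this class have their median correction at +2.7 kcal/mol, and four in five of the corrections lie between +2.4 kcal/mol and +3.0 kcal/mol; this step lies inside that range. The class's rule gives a further step's reaction energy with zero-point energy as its electronic reaction energy plus 2.7 kcal/mol, and its margin is 0.3 kcal/mol (how far that range reaches from its median: at least four in five of the counted steps stay within that margin); the margins told here describe the correction's spread, not the reaction energy's accuracy. For this step the estimate by the count of molecules is -16.2 kcal/mol, the computed value -17.9 kcal/mol: 1.7 kcal/mol away, outside the count's margin of 1.1 kcal/mol. The class's rule, worked likewise: -20.7 kcal/mol plus 2.7 kcal/mol gives -18.0 kcal/mol, and that lies 0.1 kcal/mol from the computed -17.9 kcal/mol, inside the class's margin of 0.3 kcal/mol; on this step the class's rule is the closer of the two.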